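`CC(C)(C)[CH2:1]/[CH:9]=[CH:6]\[CH:2]=[CH:7]/[CH:10]=[CH2:8]>>CC(C)(C)/[CH:1]=[CH:9]/[CH:6]=[CH:2]\[CH:7]=[CH:10]/[CH3:8]`

`F[CH2:1]/[CH:9]=[CH:6]\[CH:2]=[CH:7]/[CH:10]=[CH2:8]>>F/[CH:1]=[CH:9]/[CH:6]=[CH:2]\[CH:7]=[CH:10]/[CH3:8]`

As drawn, from left to right, either reaction is a [1,7]-sigmatropic hydrogen shift.

The two structures differ at one position: C1 carries a tert-butyl group in the tert-butyl member and a fluoro group in the fluoro member. Each reactant is an open chain of seven carbon atoms, running C1, C9, C6, C2, C7, C10, C8, with three conjugated double bonds, C9-C6, C2-C7 and C10-C8. C1 is the saturated end of the chain and holds two hydrogen atoms, one of them H1, beside the changed group; C8 is the methylene end. In both reactions H1 passes from one end of the chain to the other: the H1-C1 bond breaks and the H1-C8 bond forms. The changed group stands on the carbon of the bond that breaks. Along the chain, C1-C9 rises to a double bond, C9-C6 drops to a single bond, C6-C2 rises to a double bond, C2-C7 drops to a single bond, C7-C10 rises to a double bond, and C10-C8 drops to a single bond. Each product is a conjugated triene of the same seven carbons, with a methyl end at C8 and with C1 holding one hydrogen atom and the changed group.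

The numbers compared are barriers at B3LYP-D3(BJ)/def2-SVP in the gas phase; both members' barriers are counted from the reactant at its lowest located minimum; gaps of 1.0 kcal/mol or less are left uncalled; the geometries come from B3LYP-D3(BJ)/def2-SVP for both kinds of energy, the harmonic frequencies from the same level; the zero-point-corrected energy is the electronic energy plus the zero-point energy of the harmonic vibrations. In electronic energy the barrier is 21.4 kcal/mol for the tert-butyl member and 20.3 kcal/mol for the fluoro member, a gap of 1.1 kcal/mol with the fluoro member as the lower. In the zero-point-corrected energy one finds a barrier of 18.5 kcal/mol for the tert-butyl member and of 17.7 kcal/mol for the fluoro member: 0.8 kcal/mol apart, and so too close to call. The barriers move by -2.9 kcal/mol for the tert-butyl member and by -2.6 kcal/mol for the fluoro member between electronic energy and the zero-point-corrected energy; the fluoro member's barrier less the tert-butyl member's makes a gap of -1.1 kcal/mol before the change and of -0.8 kcal/mol after, a move of 0.3 kcal/mol. For the 164 pairs counted in this class, which 66 reactions make up, a barrier's move has a median size of 2.6 kcal/mol, a gap's move one of 0.1 kcal/mol, and eight of ten gaps move by no more than 0.2 kcal/mol; where the gap is called in electronic energy, in 102 pairs, the order holds in the zero-point-corrected energy in 97, turns in none and is too close to call in 5; this pair is one of those counted. When a further pair of the class is taken up, carry the gap over from electronic energy to the zero-point-corrected energy unchanged and allow 0.2 kcal/mol, which covers eight cases of ten; the barriers themselves move at least twice as far: 2.6 kcal/mol in the median against 0.1 kcal/mol; these numbers leave aside how near the harmonic treatment comes to the truth. Here the gap moves by 0.3 kcal/mol and so lies beyond the 0.2 kcal/mol that eight of ten keep; the fluoro member has the lower barrier in electronic energy; in the zero-point-corrected energy the two are too close to call.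

How often such an estimate holds was counted on some computed cases of the class; for further cases it may hold less often.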